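The forecaster could see the drawn structures, the bonds that change, the level and the medium. Every energy, every distance and every bond order of the calculation stayed hidden from it. The step as drawn is `FC(F)(F)c1ccc[c:2]([C:6](=[O:8])[N-:1][Br:4])c1>>FC(F)(F)c1ccc[c:2]([N:1]=[C:6]=[O:8])c1.[Br-:4]`. As drawn, from left to right, this step is a Hofmann rearrangement of an N-haloamide anion to an isocyanate and a halide ion.

On the left stands an anion with its formal negative charge on N1. N1 carries Br4 and is joined to the carbonyl carbon C6, which bears O8. C6 is bonded to the ring carbon C2, and the trifluoromethyl group stands on the ring meta to C2. On the right the ring is bonded through C2 to N1, N1 is doubly bonded to C6, and C6 is doubly bonded to O8. Bromide appears there as a separate ion. The six-membered ring and its trifluoromethyl group are drawn alike on both sides. Reading the two sides against each other, C2-N1 forms, C2-C6 breaks and N1-Br4 breaks, and C6-N1 rises to a double bond.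

The forecaster pictured bromide leaving as the ring moved from C6 to N1. It reasoned that C2 would bridge C6 and N1 at the transition state. The forecaster argued that a ring should migrate well, since its pi system would stabilize the bridging carbon. That carbon was thought to carry some positive character. The forecaster reasoned that the trifluoromethyl group would destabilize that charge inductively and would raise the barrier somewhat. It also reasoned that the lone pair on N1 would push out bromide, and that solvation would stabilize the departing charge. The forecaster judged that these effects would fix the height of the barrier. The forecaster expected C2-C6 to be stretched and C2-N1 to remain long at the transition state. Bromide loss should be advanced at that point, and the ring shift should be only partial. The forecaster concluded that the transition state would be central.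

How high is the climb from the anion? Energies are given in electronic energy at ωB97M-V/def2-TZVP//B3LYP-D3(BJ)/ma-def2-SVP (with p functions on hydrogen) in a conductor-like polarizable continuum model of water, unless something else is named, and a barrier is counted from the minimum at the reactant end of the path; the geometries were optimised in that medium too. In the calculation, the barrier in electronic energy above the minimum at the reactant end of the path in a conductor-like polarizable continuum model of water, always with the saddle point and the minima on both sides as optimised at B3LYP-D3(BJ)/ma-def2-SVP (with p functions on hydrogen), comes to 16.9 kcal/mol at B3LYP-D3(BJ)/ma-def2-SVP (with p functions on hydrogen), 15.9 kcal/mol at B3LYP-D3(BJ)/def2-TZVP, 20.7 kcal/mol at M06-2X/def2-TZVP, 18.5 kcal/mol at PBE0-D3(BJ)/def2-TZVP and 20.9 kcal/mol at ωB97M-V/def2-TZVP. The blind forecast of 24.0 kcal/mol for the barrier in electronic energy above the minimum at the reactant end of the path at ωB97M-V/def2-TZVP//B3LYP-D3(BJ)/ma-def2-SVP (with p functions on hydrogen) in a conductor-like polarizable continuum model of water lies 3.1 kcal/mol over the calculated value. The step as a whole comes with a -39.6 kcal/mol reaction energy in electronic energy between the minima at the two ends of the path at ωB97M-V/def2-TZVP//B3LYP-D3(BJ)/ma-def2-SVP (with p functions on hydrogen) in a conductor-like polarizable continuum model of water.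

How long are the changing bonds on the way? For the new bond between the ring and nitrogen, the optimised structures have a C2-N1 distance of 1.39 Å at the product end of the path and a C2-N1 distance of 1.92 Å at the transition state. The forecast of 2.05 Å for C2-N1 is 0.13 Å longer than the calculated value and counts as a hit. For the old bond between the ring and the carbonyl carbon, the path runs from a C2-C6 distance of 1.53 Å at the reactant end of the path to a C2-C6 distance of 1.62 Å at the transition state. The forecast of 1.80 Å for C2-C6 is 0.18 Å longer than the calculated value. For the bond to bromine, the path runs from an N1-Br4 distance of 1.93 Å at the reactant end of the path to an N1-Br4 distance of 2.56 Å at the transition state.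

What do the electrons do meanwhile? Bond orders are Wiberg bond orders in the IAO basis and charges are IAO charges, at B3LYP-D3(BJ)/ma-def2-SVP (with p functions on hydrogen). The calculation assigns a C2-N1 bond order of 0.36 at the transition state, a C2-C6 bond order of 0.65 and an N1-Br4 bond order of 0.32. The bond order of N1-Br4 at the transition state, 0.32, is smaller than that of C2-C6, 0.65. The carbonyl unit has a C6-N1 bond order of 1.65 at the transition state and an O8-C6 bond order of 1.59. The departing bromine goes from Br4 with a charge of -0.06 e at the reactant end of the path to Br4 with a charge of -0.70 e at the transition state. The nitrogen goes from N1 with a charge of -0.58 e at the reactant end of the path to N1 with a charge of -0.35 e at the transition state.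

How far has each bond travelled? N1-Br4 stands at 66% of its change in bond order. For the two bonds at the ring carbon, C2-N1 stands at 33% of its change in bond order, and C2-C6 stands at 32% of its change in bond order. C2-N1 and C2-C6 are about equally far along at the transition state, and at the transition state, N1-Br4 is further along than C2-N1. In the sequence, along the path N1-Br4 changes before C2-N1, and along the path N1-Br4 changes before C2-C6. Along the path the bonds change in one stage. The three forming and breaking bonds have made 44% of their change in bond order on average at the transition state, with a synchronicity of 0.74 at the transition state. The blind forecast that the transition state would be central holds: the transition state is central.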